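I start with what is drawn. One reactant is `[H]/[C-:7]=[N+:5]1\CC[C:9]1=O`. N5 carries the positive formal charge and sits in a ring of four atoms. Its ring neighbours are a methylene carbon and C9. C9 is a carbonyl carbon, with its oxygen outside the ring. Outside the ring N5 is double-bonded to C7, which bears one hydrogen and the negative formal charge. The other reactant is `C=[CH2:2]`, plain ethene. C2 is one of its two carbons and H2 is a hydrogen on it.

Now the product, `C=[CH:2][C:9](=O)CC[N:5]=[CH2:7]`. It is an open chain. I compare atom by atom. C2-H2 breaks. C7-H2 forms, and C7 ends as a terminal methylene on nitrogen. C9-N5 breaks, so the small ring opens. C9-C2 forms, and the vinyl group now sits on the carbonyl carbon. That makes two bonds formed and two bonds broken in the same step. The whole change reads `[H]/[C-:7]=[N+:5]1\CC[C:9]1=O.C=[CH2:2]>>C=[CH:2][C:9](=O)CC[N:5]=[CH2:7]`.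

I trace the reacting atoms at the saddle point: H2, C2, C9, N5, C7, and back to H2. That is a ring of five atoms.

What is open? How high is the barrier for this step? How much does the number move when the same geometries are evaluated at another level?

I need a convention to begin with: energies are given in electronic energy at B3LYP-D3(BJ)/def2-SVP in the gas phase, unless something else is named, and a barrier is counted from the separated molecules. The geometry's own level comes out with a barrier of 34.7 kcal/mol in electronic energy above the separated molecules at B3LYP-D3(BJ)/def2-SVP in the gas phase.

I stay with this basis set and take the dispersion term away. That leaves a barrier of 39.8 kcal/mol in electronic energy above the separated molecules at B3LYP/def2-SVP//B3LYP-D3(BJ)/def2-SVP in the gas phase. Put as a difference, at B3LYP-D3(BJ)/def2-SVP, in electronic energy, the D3(BJ) dispersion term lowers the barrier, counted from the separated molecules, by 5.1 kcal/mol.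

Next I go to the second level name on my list. The single points there yield a barrier of 41.9 kcal/mol in electronic energy above the separated molecules at M06-2X/def2-TZVP//B3LYP-D3(BJ)/def2-SVP in the gas phase. Against the starting number, in electronic energy in the gas phase, the change from B3LYP-D3(BJ)/def2-SVP to M06-2X/def2-TZVP//B3LYP-D3(BJ)/def2-SVP raises the barrier, counted from the separated molecules, by 7.2 kcal/mol.

One level name remains. Its single points show a barrier of 43.8 kcal/mol in electronic energy above the separated molecules at ωB97M-V/def2-TZVP//B3LYP-D3(BJ)/def2-SVP in the gas phase. Measured the same way, in electronic energy in the gas phase, the change from B3LYP-D3(BJ)/def2-SVP to ωB97M-V/def2-TZVP//B3LYP-D3(BJ)/def2-SVP raises the barrier, counted from the separated molecules, by 9.1 kcal/mol.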